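Question: how does the vinyl ether `C=COCC#CC(=O)C(F)(F)F` turn into the allene `C=C=C(CC=O)C(=O)C(F)(F)F`, in what sequence do its bonds change, and how high is the barrier?

Start with the groups as drawn in `O=C(C(F)(F)F)[C:9]#[C:1][CH2:2][O:8][CH:5]=[CH2:3]`. C9 is one carbon of the triple bond and carries the trifluoroacetyl group. C1 is the other carbon of the triple bond and is joined to the methylene carbon C2. C2 is bonded to the ether oxygen O8, and O8 bears the vinyl group made of C5 and the terminal methylene carbon C3. In the product C3 is attached to C9, C5 and O8 make up an aldehyde, and C2 is the terminal methylene carbon of an allene whose middle atom is C1. The bond list is read off from that. C3-C9 forms. O8-C2 breaks. C5-O8 rises to a double bond, and so does C2-C1. C3-C5 drops to a single bond. C1-C9 drops to a double bond. The reacting atoms form a ring of six atoms at the transition state.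

From the structures alone, the forecaster reasoned that this is a sigmatropic shift through one cyclic saddle point with no intermediate, so the path should run in one stage. It reasoned that the trifluoroacetyl group would make C9 an electrophilic terminus (a mistake, as that group makes the far carbon C1 the electrophilic end of the triple bond), while C3 would be the nucleophilic end of the vinyl ether. The forecaster concluded that the new bond should therefore develop before the bond from oxygen to the methylene carbon gives way. It thought that this supposed matching of the two ends and the strong carbonyl bond gained should reduce the barrier, and that the need to bend the alkyne and to build a cumulated double bond would offset part of that help. In overall geometry the forecaster expected a central transition state.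

Now the path itself, from the reactant end. For what follows, charges are IAO charges and bond orders are Wiberg bond orders in the IAO basis. As to the energies, the level is B3LYP-D3(BJ)/def2-SVP in the gas phase and the energies are given in electronic energy, unless something else is named; a barrier is counted from the minimum at the reactant end of the path. The two things to watch are the gap between C3 and C9 and the link from O8 to C2. On the way to the top, at 26% of the stretch of the path in which the bonds change the electronic energy at B3LYP-D3(BJ)/def2-SVP in the gas phase is 21.5 kcal/mol above the minimum at the reactant end of the path, with C3-C9 at 2.21 Å (bond order 0.24), O8-C2 at 1.47 Å (0.86). Where does the top lie? The transition state lies at 36% of the stretch of the path in which the bonds change. There the calculation gives a barrier in electronic energy above the minimum at the reactant end of the path at B3LYP-D3(BJ)/def2-SVP in the gas phase that comes to 22.7 kcal/mol. Single-point energies on the same geometries yield a barrier in electronic energy above the minimum at the reactant end of the path at ωB97M-V/def2-TZVP//B3LYP-D3(BJ)/def2-SVP in the gas phase that comes to 26.6 kcal/mol. On the height, the blind forecast of 28.0 kcal/mol for the barrier in electronic energy above the minimum at the reactant end of the path at B3LYP-D3(BJ)/def2-SVP in the gas phase was 5.3 kcal/mol too high. The blind forecast that the transition state would be central does not hold: judged by how far the bond changes have come, the transition state is early.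

Beyond the saddle point the same two contacts are worth a second look. In the middle of the stretch, at 50% of the stretch of the path in which the bonds change the electronic energy at B3LYP-D3(BJ)/def2-SVP in the gas phase is 19.5 kcal/mol above the minimum at the reactant end of the path, with C3-C9 at 1.77 Å (bond order 0.69), O8-C2 at 1.58 Å (0.70). How are the two sigma bonds spaced along the path? C3-C9 reaches half of its change at 40% of the stretch of the path in which the bonds change, whereas O8-C2 reaches half of its change at 63% of that stretch. Concerning the sequence, the blind forecast that C3-C9 would change before O8-C2 along the path holds: along the path C3-C9 changes before O8-C2. What remains is the number of stages: the forecast that the path would run in one stage holds: the path runs in one stage.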